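The ring of atoms in which the bonds change is the place to begin, and the step as drawn is `CO/[CH:6]=[CH:5]/[CH:7]=[CH2:8].CCOC(=O)[C:2]#[C:1]C(F)(F)F>>CCOC(=O)[C:2]1=[C:1](C(F)(F)F)[CH2:8][CH:7]=[CH:5][C@@H:6]1OC`. At the saddle point the reacting atoms form a ring of six: C6, C5, C7 and C8 from the four-carbon chain of `[CH2:8]=[CH:7]/[CH:5]=[CH:6]/OC`, with C1 and C2 from `CCOC(=O)[C:2]#[C:1]C(F)(F)F`. Read the labels with care. C6 carries the methoxy group, and C8 is the methylene end of the chain. On the alkyne, C1 carries the trifluoromethyl group and C2 carries the ethyl ester.

Which end of the chain pairs with which alkyne carbon? The drawing answers that directly: C8-C1 forms, and C6-C2 forms. In the product the ester-bearing carbon is therefore joined to the carbon with the methoxy group, and the carbon with the trifluoromethyl group is joined to the methylene carbon. The other bonds of the ring are redrawn. C7-C5 rises to a double bond. C8-C7 drops to a single bond, and C5-C6 drops to a single bond. C1-C2 is drawn triple on the left and double on the right. The ester, the methoxy group and the trifluoromethyl group come through with their own bonds as drawn on both sides.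

As drawn, from left to right, this step is a Diels-Alder reaction with an alkyne as the dienophile. Turning an acyl group about its bond to the alkyne carbon can give more than one saddle point, and only one of them is given here, so its barrier is not shown to be the lowest; in a check of twelve reactions of ester and ketone alkynes (b3lyp-d3bj with def2-svp, three starts each, one group turned) two or three were found, the next about as high as the lowest on ten.

The saddle point and the minima on both sides were optimised at B3LYP-D3(BJ)/def2-SVP. Every other level in this account is a single point on those structures: the atoms stay where they are and only the energy is worked out anew. How high is the barrier for this one saddle point, how much depends on where the count starts, and how far does the number differ from level to level?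

For the energies, unless something else is named, barriers are counted from the separated molecules and given in electronic energy, in the gas phase, at B3LYP-D3(BJ)/def2-SVP. The calculation arrives at a barrier of 1.8 kcal/mol above the separated molecules, in electronic energy at B3LYP-D3(BJ)/def2-SVP in the gas phase. A second count starts from the two partners held together, and it comes to a barrier of 9.1 kcal/mol above the complex of the two partners, in electronic energy at B3LYP-D3(BJ)/def2-SVP in the gas phase. Counted from the complex of the two partners the barrier in electronic energy at B3LYP-D3(BJ)/def2-SVP in the gas phase is 7.3 kcal/mol higher than counted from the separated molecules. Keep basis-set superposition in mind: with a double-zeta basis, partners that sit close use each other's basis functions, so the complex and the saddle point both come out a few kcal/mol too low relative to the separated molecules. What separates the two sides of the equation? The answer for the geometry's own level is a reaction energy that comes to -68.5 kcal/mol between the separate, relaxed molecules of the two sides, in electronic energy at B3LYP-D3(BJ)/def2-SVP in the gas phase.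

The next level is M06-2X/def2-TZVP, and the single point there gives a barrier of 9.8 kcal/mol above the separated molecules, in electronic energy at M06-2X/def2-TZVP//B3LYP-D3(BJ)/def2-SVP in the gas phase. Going from B3LYP-D3(BJ)/def2-SVP to M06-2X/def2-TZVP//B3LYP-D3(BJ)/def2-SVP, in electronic energy in the gas phase, raises the barrier, counted from the separated molecules, by 8.0 kcal/mol. For the two sides, the same single points give a reaction energy that comes to -65.1 kcal/mol between the separate, relaxed molecules of the two sides, in electronic energy at M06-2X/def2-TZVP//B3LYP-D3(BJ)/def2-SVP in the gas phase.

The remaining level is ωB97X-D/def2-TZVP, and its single point gives a barrier of 11.5 kcal/mol above the separated molecules, in electronic energy at ωB97X-D/def2-TZVP//B3LYP-D3(BJ)/def2-SVP in the gas phase. Going from B3LYP-D3(BJ)/def2-SVP to ωB97X-D/def2-TZVP//B3LYP-D3(BJ)/def2-SVP, in electronic energy in the gas phase, raises the barrier, counted from the separated molecules, by 9.7 kcal/mol. For the two sides, the calculation ends with a reaction energy that comes to -65.5 kcal/mol between the separate, relaxed molecules of the two sides, in electronic energy at ωB97X-D/def2-TZVP//B3LYP-D3(BJ)/def2-SVP in the gas phase.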